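`C/[C:3](c1cccc([N+](=O)[O-])c1)=[S+:7]\[O-:5].FC(F)(F)[C:1]#[CH:6]`

One carbon in this step, C3, carries a methyl group and a phenyl ring with a nitro group in the meta position, and it is doubly bonded to a sulfur, S7, which in turn holds an oxygen, O5. As drawn, S7 bears a formal positive charge and O5 a formal negative one. The other partner is a terminal alkyne: C6 carries the hydrogen, and C1 carries the trifluoromethyl group. The reaction as drawn is `C/[C:3](c1cccc([N+](=O)[O-])c1)=[S+:7]\[O-:5].FC(F)(F)[C:1]#[CH:6]>>C[C@:3]1(c2cccc([N+](=O)[O-])c2)[S:7][O:5][CH:6]=[C:1]1C(F)(F)F`.

Reading the two sides against each other, the product holds a five-membered ring made of C3, S7, O5, C6 and C1. The two ends of the three-atom unit each find an alkyne carbon: C3-C1 forms, and O5-C6 forms. C3 ends with four single bonds, to the methyl group, the aryl ring, S7 and C1, and it is a stereocentre in the product as drawn. C3-S7 drops to a single bond. C1-C6, a triple bond in the alkyne, stands as a double bond in the ring. S7 and O5 are joined by a single bond on both sides of the drawing, and the formal charges are gone from the product. The orientation can be read off as well: the trifluoromethyl group ends on the ring carbon bonded to C3, and the ring hydrogen stands on C6, the carbon bonded to O5. The methyl group, the aryl ring and the trifluoromethyl group are substituents on the ring in the product, and none of their own bonds changes. Two new bonds form, and no bond breaks outright. At the saddle point the reacting atoms form a ring of five atoms.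

No structure was relaxed in a solvent: each number there rests on single points at the gas-phase geometries and is set against the gas phase; energies are electronic, at B3LYP-D3(BJ)/def2-SVP, the barrier counted from the complex of the two partners; 0.5 kcal/mol or less counts as about the same. For the passage through this saddle point the calculation gives a barrier of 16.6 kcal/mol in the gas phase. For acetonitrile, the conductor-like model raises the barrier by 0.7 kcal/mol; SMD raises it by 0.4 kcal/mol: the second counts as about the same as in the gas phase. For toluene, the conductor-like model raises the barrier by 0.4 kcal/mol; SMD raises it by 0.2 kcal/mol: both count as about the same as in the gas phase. Acetonitrile and toluene leave the barrier about where the other does, 0.3 kcal/mol apart, both in the conductor-like model. Charges are IAO charges. The labelled atoms are C3, S7 and O5 of the sulfur partner and C1 and C6 of the alkyne: C3-C1 and O5-C6 form at them, C3-S7 drops to a single bond, and C1-C6 drops to a double bond. The labelled atoms bear 0.38 e less charge, whatever its sign, at the transition state than at the reactant end of the path. Of every 100 steps computed alike whose labelled atoms bear over 0.10 e less charge, signs aside, at the transition state, acetonitrile in the conductor-like model lowers the barrier in 31, leaves it about the same in 35 and raises it in 34: this step is one of the 34 with the higher barrier; in SMD acetonitrile leaves this step's barrier about the same. A basis as small as def2-SVP describes oxidised sulfur poorly. This step's gas-phase barrier is better taken from ωB97M-V/def2-TZVP, which on the same geometries gives 23.9 kcal/mol.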